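Which groups sit on or next to the reacting atoms of `CC(=O)O/C(C)=[C:4]1/[CH2:7][C:1](=O)[O:6]1>>CC(=O)OC(C)=[C:4]=[CH2:7].O=[C:1]=[O:6]`? As drawn, from left to right, this step is a loss of carbon dioxide from a 4-alkylidene beta-lactone to an allene. Start with C4: you see a double bond from it, outside the ring, to a carbon that bears a methyl group and an acetoxy group. And inside the ring? C4 is bonded to O6 on one side and to the methylene carbon C7 on the other. C1 is the carbonyl carbon of the lactone: it carries a doubly bonded oxygen of its own and joins C7 to O6. Count the ring atoms and you reach four, one of them oxygen. Which bonds have to break? Two of them, C7-C1 and O6-C4, and each is a ring bond. What happens to the bonds that remain between those atoms? C7-C4 rises to a double bond, and C1-O6 rises to a double bond. What do you get? Two molecules, `[CH2:7]=[C:4]=C(C)OC(C)=O` and `O=[C:1]=[O:6]`. The ring is gone. C4 now bears two double bonds, one to C7 and one to the carbon with the methyl and acetoxy groups, while C7 is a terminal methylene. C1 bears two double bonds, one of them to O6, and has left as carbon dioxide. B3LYP-D3(BJ)/def2-SVP for energies, geometries and harmonic frequencies alike, an ideal gas at 298.15 K and 1 atm; in this class one molecule passes through the saddle point, and barriers count from the reactant at its lowest located minimum. From electronic to Gibbs free energy a barrier adds three changes: zero-point energy, thermal enthalpy, and entropy times minus the temperature. This step's barrier: 48.5 kcal/mol in electronic energy, 46.0 kcal/mol in free energy; the correction is -2.5 kcal/mol. The class is counted over 60 steps: their median correction is -3.9 kcal/mol, and four in five of them fall between -4.5 kcal/mol and -3.1 kcal/mol; the step told here lies over that range. The rule to carry over: electronic barrier less 3.9 kcal/mol gives the barrier in free energy, within 0.8 kcal/mol for at least four in five counted steps. Checked on this step itself: 44.6 kcal/mol from the rule, 46.0 kcal/mol from the calculation, a distance of 1.4 kcal/mol, outside the margin.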